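`CC(=O)[N-:3][N+:9](C)=[CH2:2].C1CC1[CH:6]=[CH2:1]`

The bonds at stake are C2-C6, N3-C1, C2-N9 and C6-C1, all of them read off `CC(=O)[N-:3][N+:9](C)=[CH2:2].C1CC1[CH:6]=[CH2:1]>>CC(=O)[N:3]1[N:9](C)[CH2:2][C@@H:6](C2CC2)[CH2:1]1`. Two bonds form: C2-C6 and N3-C1. Nothing in the drawing breaks outright. C2-N9 drops to a single bond, and C6-C1 drops to a single bond.

What does each reactant bring to these bonds? The reactant with the acetyl group offers a chain of three atoms, running from N3 through N9 to C2. N3 bears the acetyl group and a formal negative charge. N9 bears a methyl group and a formal positive charge, and its double bond goes to the methylene carbon C2. The other reactant offers the two atoms of its double bond, C6-C1. C1 is a terminal methylene carbon, and C6 bears the cyclopropyl group.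

Which end of the double bond goes to which end of the chain? The drawn product settles this. The methylene carbon C2 joins C6, the carbon with the cyclopropyl group, and the terminal carbon C1 joins N3. Each end of the chain thus takes one carbon of the double bond.

What does the product look like? Its ring runs N3, N9, C2, C6, C1 and back to N3, so it has five atoms. The acetyl group stays on N3, the methyl group stays on N9, and the cyclopropyl group stays on C6, with its three-membered ring drawn intact. C6 is now a stereocentre, and the formal charges on N3 and N9 are gone: the product is drawn neutral.

What sort of saddle point joins these two ends of the path? Both new bonds form in the same step, and the transition state has the exo shape.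

How high is the climb to that saddle point?

Energies are electronic, at B3LYP-D3(BJ)/def2-SVP; the barrier is counted from the complex of the two partners; each number in a solvent rests on single points at the gas-phase geometries and is set against the gas phase; 0.5 kcal/mol or less counts as about the same. For this step the calculation finds a barrier of 14.6 kcal/mol in the gas phase.

In acetonitrile the conductor-like model raises the barrier by 0.5 kcal/mol and SMD raises it by 0.3 kcal/mol: both count as about the same as in the gas phase. In toluene the conductor-like model raises the barrier by 0.3 kcal/mol and SMD leaves it unchanged to the tenth of a kcal/mol: both count as about the same as in the gas phase. In the conductor-like model the barrier comes out about the same in acetonitrile and in toluene: 0.2 kcal/mol apart.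

The charges are IAO charges. The labelled atoms as drawn are N3, N9, C2, C6 and C1, where C2-C6 and N3-C1 form and where C2-N9 and C6-C1 each drop to a single bond. The labelled atoms bear 0.22 e less charge, whatever its sign, at the transition state than at the reactant end of the path. Take 100 steps computed alike whose labelled atoms bear over 0.10 e less charge, signs aside, at the transition state: acetonitrile in the conductor-like model lowers the barrier in 31 of them, leaves it about the same in 36 and raises it in 33; this step is among the 36 with about the same barrier; in SMD acetonitrile leaves this step's barrier about the same.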